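What happens, bond by bond, in this five-membered ring with a furan on it?

The groups at the reacting atoms can be read straight off the drawing: `CN1[CH2:9][CH:6]=[C:7](c2ccco2)[CH2:1]1>>Cn1[cH:9][cH:6][c:7](-c2ccco2)[cH:1]1.[H][H]`.

As drawn, from left to right, this step is a loss of dihydrogen from a five-membered ring (a 1,4-elimination across the ring).

The reactant is a ring of one nitrogen and four carbons, and no atom in it carries a formal charge. The nitrogen bears a methyl group and is bonded to C9 and to C1. These two are methylene carbons, each with two hydrogens. One hydrogen on C9 is named H9, and one on C1 is named H1. The second hydrogen on each of them takes no part in the bond changes.

The remaining path round the ring from C9 to C1 runs through C6 and C7, and these two share the one double bond of the ring. C6 bears a single hydrogen. C7 bears no hydrogen and carries the furan ring, attached through the furan carbon next to the furan oxygen. The two methylene ends therefore differ in their neighbours: C1 stands next to the furan-bearing C7, and C9 stands next to C6, the carbon with the hydrogen.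

Two bonds break, H9-C9 and C1-H1. One bond forms, H9-H1, and that pair of atoms leaves as dihydrogen, the second product. Inside the ring, C9-C6 rises to a double bond, C7-C1 rises to a double bond, and C6-C7 drops to a single bond. The bonds of the furan ring and the bond to the methyl group stand outside this list.

The new ring is a pyrrole, in which C9 and C1 each bear one hydrogen.

B3LYP-D3(BJ)/def2-SVP for energies, geometries and harmonic frequencies alike, an ideal gas at 298.15 K and 1 atm; in this class one molecule passes through the saddle point, and barriers count from the reactant at its lowest located minimum.

The Gibbs free energy of activation is the electronic barrier plus the changes in zero-point energy and thermal enthalpy, plus the entropy term, which is minus the temperature times the change in entropy.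

This reaction's barrier: 46.6 kcal/mol in electronic energy, 42.4 kcal/mol in free energy; the correction is -4.2 kcal/mol.

159 reactions of the class are counted: their median correction is -4.1 kcal/mol, and four of five run from -4.8 kcal/mol to -3.7 kcal/mol; here it lies inside that range.

Among these reactions a correction of -4.1 kcal/mol brought the electronic barrier to the one in free energy, within a margin of 0.7 kcal/mol, in at least four cases in five.

Here: 42.5 kcal/mol with the median correction, 42.4 kcal/mol by the calculation: 0.1 kcal/mol apart, inside the margin.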